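`C/[N:8]=[N+:3](\C)[N-:9]c1ccccc1.CO[C:4]#[CH:5]>>CO[C:4]1=[CH:5][N:9](c2ccccc2)[N:3](C)[N:8]1C`

`C/[N:8]=[N+:3](\C)[N-:9]c1ccccc1.FC(F)(F)[C:4]#[CH:5]>>C[N:8]1[N:3](C)[N:9](c2ccccc2)[CH:5]=[C:4]1C(F)(F)F`

Read from left to right, both reactions drawn here are of one class: each is a 1,3-dipolar cycloaddition of an azimine to an alkyne.

In the methoxy member and the trifluoromethyl member alike, the azimine is the same molecule and it is joined to the alkyne through the same atoms. The azimine is a chain of three nitrogen atoms, N8, N3 and N9. N8 bears a methyl group and is drawn with a double bond to N3; N3 bears another methyl group and the formal positive charge; N9 bears the phenyl ring and the formal negative charge. The alkyne is terminal in each member: C5 carries a hydrogen atom, C4 carries the substituent, and the two carbon atoms share a triple bond. Two bonds form in each reaction, N8-C4 and N9-C5, and no bond is drawn as breaking outright. In the same step N8-N3 drops to a single bond, and C4-C5 goes from a triple to a double bond. The one group that is changed stands on C4, an atom that gains a bond: the methoxy member has a methoxy group there, joined through its oxygen atom, and the trifluoromethyl member has a trifluoromethyl group, joined through its carbon atom. Each product is a neutral five-membered ring of N8, N3, N9, C5 and C4, with the substituent on C4, the methyl groups on N8 and N3, and the phenyl ring on N9.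

Both kinds of energy rest on the geometries computed at B3LYP-D3(BJ)/def2-SVP, and the harmonic frequencies are computed there too; two barriers that lie 1.0 kcal/mol or less apart count as too close to call; every barrier below is computed at B3LYP-D3(BJ)/def2-SVP in the gas phase; the two barriers have the same kind of zero: the separated molecules; the zero-point-corrected energy is the electronic energy plus the zero-point energy of the harmonic vibrations.

For the methoxy member the barrier in electronic energy is 12.8 kcal/mol, for the trifluoromethyl member it is 6.7 kcal/mol; the gap is 6.1 kcal/mol, and the lower barrier is the trifluoromethyl member's.

The methoxy member's barrier stands at 13.4 kcal/mol and the trifluoromethyl member's at 7.5 kcal/mol in the zero-point-corrected energy; the gap is 5.9 kcal/mol, and the lower barrier is the trifluoromethyl member's.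

From electronic energy to the zero-point-corrected energy the methoxy member's barrier moves by +0.6 kcal/mol and the trifluoromethyl member's by +0.8 kcal/mol; the gap, the trifluoromethyl member's barrier less the methoxy member's, goes from -6.1 kcal/mol to -5.9 kcal/mol: a move of 0.2 kcal/mol.

For the 532 pairs counted in this class, which 359 reactions make up, by size, the median move is 0.9 kcal/mol for a barrier and 0.2 kcal/mol for a gap, and eight gaps of ten move by 0.3 kcal/mol or less; 355 of the pairs have a gap that is called in electronic energy: in the zero-point-corrected energy the order is kept in 342 of these, turned round in none and too close to call in 13; this pair is among those counted.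

As for a further pair of this class, the gap in the zero-point-corrected energy is usually found within 0.3 kcal/mol of the gap in electronic energy; a single barrier is another matter: its median move, 0.9 kcal/mol, is at least twice the gap's, 0.2 kcal/mol; these numbers are on the change of the kind of energy alone, not on how true the harmonic treatment is.

For this pair the gap's move is 0.2 kcal/mol: within the 0.3 kcal/mol that covers eight cases of ten; the trifluoromethyl member has the lower barrier in electronic energy and in the zero-point-corrected energy alike: the order holds.

How often such an estimate holds was counted on some computed cases of the class; for further cases it may hold less often.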